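Begin with what lay open to a forecaster: the structures, the bonds that change, the level, the medium, and no number of the calculation. The reaction as drawn is `[CH:6]#[N+:5][CH2-:3].CC(=O)N(C)[CH:9]=[CH2:8]>>CC(=O)N(C)[C@@H:9]1[CH:6]=[N:5][CH2:3][CH2:8]1`. The step drawn here, read from left to right, is a 1,3-dipolar cycloaddition of a nitrile ylide to an alkene. Partner A is `[CH:6]#[N+:5][CH2-:3]`, which bears C3, N5 and C6, and partner B is `[CH2:8]=[CH:9]N(C)C(C)=O`, which bears C8 and C9. In the drawing, C3 carries the formal negative charge and N5 the formal positive charge. C9 bears the amide nitrogen, and C8 is the methylene end of the alkene. C6-C9 forms and C3-C8 forms. The product holds a five-membered ring with a carbon-nitrogen double bond.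

What has to be known? How high the step climbs, how long the forming bonds are at the saddle point, and how far the structure there has come from reactants to product. The forecaster reasoned that partner A is a nucleophilic dipole and, probably mistakenly, that its highest occupied orbital is concentrated on C3; in this nitrile ylide that orbital is usually held to be largest on C6. It argued, again probably mistakenly, that C6 is the electrophilic end of that dipole; C6 is usually taken as the nucleophilic end. The forecaster judged that the amide nitrogen pushes density onto C8 and that C9 is the end that accepts electrons. It concluded from these premises that joining C3 to C8 and C6 to C9 is an electronically mismatched pairing. On that view, the frontier interaction should be weak, and the barrier should reflect that weakness. The forecaster expected neither bond to gain a decisive advantage. C6-C9 should be the shorter of the two, and C3-C8 should lag. The forecaster pictured a transition state in the central region between reactants and product.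

Now to the test of all this. Is there one saddle point to speak of? The path has a single stage, and the saddle point carries a single imaginary frequency of 448i cm-1. The energies need a convention: what follows is enthalpy at ωB97M-V/def2-TZVP on geometries from B3LYP-D3(BJ)/def2-SVP in the gas phase, with each barrier counted from the complex of the two partners, wherever nothing else is named. The whole step comes with a reaction energy of -61.8 kcal/mol in enthalpy between the minima at the two ends of the path at ωB97M-V/def2-TZVP//B3LYP-D3(BJ)/def2-SVP in the gas phase. How far apart do the frontier orbitals of the partners lie? The gap from the HOMO of partner B to the LUMO of partner A at B3LYP-D3(BJ)/def2-SVP, 5.8 eV, is larger than the gap from the HOMO of partner A to the LUMO of partner B at B3LYP-D3(BJ)/def2-SVP, 5.4 eV. Which partner pays for the change of shape, and what comes back from their contact? In the calculation, the 14.6 kcal/mol of electronic energy to distort partner A, the 5.0 kcal/mol of electronic energy to distort partner B and the electronic interaction energy of -13.3 kcal/mol between them add up to the barrier of 6.3 kcal/mol in electronic energy above the separated molecules at B3LYP-D3(BJ)/def2-SVP in the gas phase. How high is the step, then? The computed answer is a barrier of 13.7 kcal/mol in enthalpy above the complex of the two partners at ωB97M-V/def2-TZVP//B3LYP-D3(BJ)/def2-SVP in the gas phase. The blind forecast of 15.0 kcal/mol for the barrier in enthalpy above the complex of the two partners at ωB97M-V/def2-TZVP//B3LYP-D3(BJ)/def2-SVP in the gas phase proved 1.3 kcal/mol too high, which counts as a hit.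

Next comes the geometry, one forming bond at a time. The optimised structure has C6-C9 measuring 2.52 Å at the transition state. The forecast of 2.20 Å for C6-C9 proved 0.32 Å too short. For the other forming bond, the same structure has C3-C8 measuring 2.28 Å. The forecast of 2.32 Å for C3-C8 proved 0.04 Å too long, which counts as a hit. As a yardstick, the calculation has C6-C9 measuring 1.53 Å at the product end of the path and C3-C8 measuring 1.55 Å.

Lengths alone leave a question open, and a further measure has to be named: charges are IAO charges and bond orders are Wiberg bond orders in the IAO basis, at B3LYP-D3(BJ)/def2-SVP. How far have the bonds come at the saddle point? The calculation assigns C6-C9 with a bond order of 0.23 at the transition state and C3-C8 with a bond order of 0.32. Among the bonds already present, it assigns C9-C8 with a bond order of 1.56 and N5-C3 with a bond order of 1.43. What does the motion across the saddle point involve? C6-C9 makes up 32% of the stretching of the two forming bonds in the imaginary mode, and C3-C8 makes up 68% of the stretching of the two forming bonds in the imaginary mode. Measured against the whole path, C6-C9 stands at 24% of its change in bond order at the transition state, and C3-C8 stands at 32% of its change in bond order. The two forming bonds have made 28% of their change in bond order on average, with a synchronicity of 0.86 at the transition state. The blind forecast that the transition state would be central does not hold: the transition state is early.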